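`CC(C)[C:2]#[N+:8][O-:6].C[C:1](Br)=[CH2:5]`

Student: If I quote a barrier for this cycloaddition, how does the number depend on the level that I name with it?

Tutor: Begin with the bonds. Two bonds form, C2-C5 and O6-C1. The partners are `CC(C)[C:2]#[N+:8][O-:6]` and `C[C:1](Br)=[CH2:5]`. In the nitrile oxide, C2 carries the isopropyl group and is triply bonded to N8, and N8 is bonded to O6. In the alkene, C1 carries a methyl group and the bromine, and C5 is the methylene end. Carbon goes to carbon and oxygen goes to the carbon that bears bromine. As drawn, C2-N8 drops to a double bond and C5-C1 drops to a single bond. The product is `CC(C)[C:2]1=[N:8][O:6][C@:1](C)(Br)[CH2:5]1`, a ring of five members in which O6 and the bromine share C1. At the saddle point the reacting atoms form a ring of five atoms.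

The saddle point and the minima on both sides were optimised at B3LYP-D3(BJ)/def2-SVP. Each of the other levels is a single point on those structures. That leaves these questions. What does going from the geometry's own level to each of the other four do to the barrier? And how high is the barrier at each of them?

To speak of energies we need a convention: barriers are counted from the separated molecules; unless something else is named they are given in electronic energy, in the gas phase, at B3LYP-D3(BJ)/def2-SVP.

Now the shifts, one level after another. I take the two levels with the basis set of the geometry and then the two with the other basis set. In electronic energy in the gas phase, the change from B3LYP-D3(BJ)/def2-SVP to PBE0-D3(BJ)/def2-SVP//B3LYP-D3(BJ)/def2-SVP moves the barrier, counted from the separated molecules, by 0.2 kcal/mol, which counts as about the same. In electronic energy in the gas phase, the change from B3LYP-D3(BJ)/def2-SVP to ωB97X-D/def2-SVP//B3LYP-D3(BJ)/def2-SVP raises the barrier, counted from the separated molecules, by 4.0 kcal/mol. Turning to the other basis set, in electronic energy in the gas phase, the change from B3LYP-D3(BJ)/def2-SVP to M06-2X/def2-TZVP//B3LYP-D3(BJ)/def2-SVP raises the barrier, counted from the separated molecules, by 7.7 kcal/mol. In electronic energy in the gas phase, the change from B3LYP-D3(BJ)/def2-SVP to ωB97M-V/def2-TZVP//B3LYP-D3(BJ)/def2-SVP raises the barrier, counted from the separated molecules, by 4.8 kcal/mol.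

With the shifts told, here are the barriers themselves, in the same order. The starting value is a barrier in electronic energy above the separated molecules at B3LYP-D3(BJ)/def2-SVP in the gas phase that comes to 9.7 kcal/mol. Next comes a barrier in electronic energy above the separated molecules at PBE0-D3(BJ)/def2-SVP//B3LYP-D3(BJ)/def2-SVP in the gas phase that comes to 9.9 kcal/mol. The third level yields a barrier in electronic energy above the separated molecules at ωB97X-D/def2-SVP//B3LYP-D3(BJ)/def2-SVP in the gas phase that comes to 13.7 kcal/mol. The fourth entry is a barrier in electronic energy above the separated molecules at M06-2X/def2-TZVP//B3LYP-D3(BJ)/def2-SVP in the gas phase that comes to 17.4 kcal/mol. The calculation closes the series with a barrier in electronic energy above the separated molecules at ωB97M-V/def2-TZVP//B3LYP-D3(BJ)/def2-SVP in the gas phase that comes to 14.5 kcal/mol.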